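On seeing the two structures, the forecaster thought of a cycloaddition that would close a ring in a single motion. Partner A is `[CH2:7]=[CH:6][C:1](=[CH2:3])S(C)(=O)=O`, which bears C1, C3, C6 and C7, and partner B is `[CH2:9]=[C:2](Cl)C=O`, which bears C2 and C9. As drawn, C3, C1, C6 and C7 make up a four-carbon diene unit, and C2 and C9 are the two ends of the other molecule's carbon-carbon double bond. The product is a six-membered carbocycle. To reach it, C7-C9 forms and C3-C2 forms. C1 bears the methylsulfonyl group, and C2 bears both the chlorine and the formyl group, while C9 and C7 are plain methylene ends.

How high should the barrier be? The forecaster reasoned that the sulfonyl group on C1 would pull electron density out of the diene unit. It reasoned that the chloro aldehyde would be poor in electrons as well. Two such molecules were expected to interact only weakly as giver and taker of charge, so the forecaster expected a barrier above that of an unsubstituted diene with the same reaction partner.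

Which of the new bonds should be the shorter one at the saddle point? The forecaster pictured C9 as the exposed, electrophilic end of its double bond. It thought that C2 would be harder to reach with its two substituents. The bond from C7 to C9 was therefore expected to be the shorter of the two, and the bond from C3 to C2 was expected to be the longer one.

Where on the path should the saddle point lie? The forecaster argued that both forming bonds would still be long there. It also thought that the diene unit would still be remote from the shape of the final ring, so it expected an early transition state.

Now to the calculation, beginning with the geometry of the saddle point, where the reacting atoms form a ring of six atoms in an endo arrangement. For the bond between the two methylene ends, the optimised structure has a C7-C9 distance of 2.02 Å at the transition state. The forecast of 2.15 Å for C7-C9 was 0.13 Å too long, which counts as a hit.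

The other contact joins the substituted carbon C2 to C3. Here the same structure shows a C3-C2 distance of 2.66 Å. On this distance, the forecast of 2.45 Å for C3-C2 was 0.21 Å too short.

How far have the two bonds come in terms of electrons shared? A convention is needed here: the bond orders are of Wiberg's kind, in the IAO basis and the charges are IAO charges, at B3LYP-D3(BJ)/def2-SVP. By that count, C7-C9 has made 48% of its change in bond order at the transition state, and C3-C2 has made 19% of its change in bond order. On average the two forming bonds stand at 33% of their change in bond order. As to the place of the saddle point on the path, the blind forecast that the transition state would be early holds: the transition state is early.

What does the approach cost each molecule? For the energies, energies are given in electronic energy at ωB97M-V/def2-TZVP//B3LYP-D3(BJ)/def2-SVP in the gas phase, unless something else is named, and a barrier is counted from the separated molecules. When the climb is split into its parts, the 16.0 kcal/mol of electronic energy to distort partner A, the 9.5 kcal/mol of electronic energy to distort partner B and the electronic interaction energy of -20.9 kcal/mol between them add up to the barrier of 4.6 kcal/mol in electronic energy above the separated molecules at B3LYP-D3(BJ)/def2-SVP in the gas phase.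

That leaves the height of the barrier at the reference level. The single-point energy on the same geometry yields a barrier of 13.0 kcal/mol in electronic energy above the separated molecules at ωB97M-V/def2-TZVP//B3LYP-D3(BJ)/def2-SVP in the gas phase. Regarding this height, the blind forecast of 22.0 kcal/mol for the barrier in electronic energy above the separated molecules at ωB97M-V/def2-TZVP//B3LYP-D3(BJ)/def2-SVP in the gas phase was 9.0 kcal/mol too high.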